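Of the bonds to be made and broken in `COC(=O)[C:4]1=[C:6](C2OCCO2)[O:8][C:5](=[O:3])[C:2]1=[O:10]>>COC(=O)[C:4]([C:6](C1OCCO1)=[O:8])=[C:2]=[O:10].[C-:5]#[O+:3]`, O8-C5 and C5-C2 are the two that break, and no bond forms between atoms that are unjoined in the reactant. As drawn, from left to right, this step is a loss of carbon monoxide from a furan-2,3-dione to an alpha-oxoketene. The reactant, `COC(=O)[C:4]1=[C:6](C2OCCO2)[O:8][C:5](=[O:3])[C:2]1=[O:10]`, has a five-membered ring of four carbons and one oxygen. Going round this ring, a double bond joins C4 to C6, C6 is bonded to the ring oxygen O8, O8 to the carbonyl carbon C5, C5 to the carbonyl carbon C2, and C2 to C4. O3 is the carbonyl oxygen on C5, and O10 is the carbonyl oxygen on C2. C4 carries the methyl ester group. C6 carries a dioxolane ring, attached through the carbon that stands between the two oxygens of that ring. The product side has two molecules. One is carbon monoxide, `[C-:5]#[O+:3]`, made up of C5 and O3 alone and drawn with a triple bond, with a formal negative charge on carbon and a formal positive charge on oxygen. The other is `COC(=O)[C:4](=[C:2]=[O:10])[C:6](=[O:8])C1OCCO1`, the opened chain. In it, O8-C6 rises to a double bond, which makes C6 a ketone carbon bearing the dioxolane ring. C4-C6 drops to a single bond. C2-C4 rises to a double bond, and C2 is the central carbon of the ketene, doubly bonded to both C4 and O10. By reaction energy is meant the difference between the separate, relaxed molecules of the two sides; the energies are electronic, in the gas phase; the two levels differ in how the energy is computed, not in the structures: the geometries are those of B3LYP-D3(BJ)/def2-SVP. For this step the calculation gives a reaction energy of 15.3 kcal/mol at B3LYP/def2-SVP and of 18.4 kcal/mol at B3LYP-D3(BJ)/def2-SVP: the reaction energy shifts by +3.1 kcal/mol. In this class, with 350 steps counted, the shift has a median of +3.0 kcal/mol, eight of ten from +2.6 kcal/mol to +3.2 kcal/mol; this step is among those counted and lies inside that span. As to a further step of the class, the estimate of the reaction energy at B3LYP-D3(BJ)/def2-SVP is the value at B3LYP/def2-SVP plus 3.0 kcal/mol, allowing 0.4 kcal/mol, that span's farthest reach from its median; the margin is on the shift between the two levels alone, not on how accurate either level is. Worked on this step, 15.3 kcal/mol plus 3.0 kcal/mol makes 18.3 kcal/mol, where B3LYP-D3(BJ)/def2-SVP gives 18.4 kcal/mol, 0.1 kcal/mol away, inside the margin. On the same geometries the more reliable ωB97M-V/def2-TZVP gives this step a reaction energy of +10.9 kcal/mol.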